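Begin with the groups next to the metal, in this step: `CC[C:7](c1ccc(N2C[C@H](CNC(C)=O)OC2=O)cc1)=[O:4].[IrH+:5]<-1<-2<-3<-4<-5([O:3]CC[NH:6]5C)<-[cH-]5[cH]1[cH]4[cH]2[cH]35>>CC[C@@H:7](c1ccc(N2C[C@H](CNC(C)=O)OC2=O)cc1)[OH:4].[Ir+:5]<-1<-2<-3<-45([N:6](CC[O:3]5)C)<-[cH]5[cH]4[cH]1[cH-]3[cH]25`. What sits on iridium? The ligands of Ir5 at the start include cyclopentadienyl and an amino alkoxide. The charges drawn on the metal and on its ring cancel, and the complex is neutral. You also find a hydrogen, H5, bonded to Ir5, and a second hydrogen, H6, on N6, the amine nitrogen of the amino alkoxide. The partner is an aryl ethyl ketone with carbonyl carbon C7 and carbonyl oxygen O4, and its aryl ring carries, at the para position, the nitrogen of an oxazolidinone ring with an acetamidomethyl arm. What takes place here? The change drawn is a transfer of two hydrogens, one from iridium and one from nitrogen, to a carbonyl group. Which bonds take part? As the drawing has it, C7-H5 and O4-H6 form while Ir5-H5 and N6-H6 break. At the start and at the end the two molecules lie together as a single complex. Behind the energies and coordinates stands OrbMol v2 (a neural network potential). The aromatic ring on C7 faces the ring ligand of Ir5, and the opposite arrangement was not computed.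

The forecaster saw the drawing, the kind of step, the method and a note on the starting form, but no number. The forecaster read the start as an electron-rich, saturated metal hydride, with the ring, alkoxide oxygen O3 and amine nitrogen N6 all donating to Ir5, which left H5 reasonably hydridic and H6 only moderately acidic. The ketone struck the forecaster as a fairly poor acceptor, its carbonyl conjugated with the aryl ring, and a pre-formed hydrogen bond from H6 to O4 seemed likely to sink the reference minimum. The forecaster pictured a concerted, asynchronous, outer-sphere passage in which the hydride led and the proton trailed, as O4 turned basic only once C7 took up H5. The forecaster reasoned that iridium's strong hold on hydride pushed the barrier upward, though the alkoxide donor helped and the aryl ring offered some attractive contact with the metal's ring. For the end, the forecaster weighed an amido alkoxide, steadied by donation from nitrogen to the metal and by the new alcohol's hydrogen bond, against lost conjugation and a strong iridium hydride bond given up, and settled on a mildly uphill step. The forecaster judged that such a step implied a somewhat late saddle point, with H5 stretched well away from iridium and already well on its way to C7.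

What did the calculation find? At the saddle point the hydride lies nearer to carbon than to the metal but still bridges both, and the proton is on the move. Follow H5 first. Before the step Ir5-H5 is 1.59 Å, at the saddle point 1.91 Å. C7-H5 is 1.22 Å at the saddle and 1.10 Å after the step. How did the forecast do on those lengths? The guess of 1.50 Å for C7-H5 in the transition structure came out 0.28 Å too long. The guess for Ir5-H5 at the saddle point, 1.75 Å, came out 0.16 Å too short. Now take H6. Before the step N6-H6 is 1.02 Å, at the saddle point 1.22 Å. O4-H6 is 0.97 Å after the step. The saddle-point length of O4-H6 is left out, as the method fixes it less well. The angle N6-H6-O4 measures 168° in the transition state. What about the heavy atoms? At the saddle point O4-C7 stands at 1.33 Å; it is 1.22 Å before the step and 1.43 Å after the step. Ir5-N6 goes from 2.14 Å through 2.08 Å at the saddle to 1.91 Å. Ir5-O3 reads 2.00 Å at the saddle, against 2.06 Å before the step and 1.99 Å after the step.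

OrbMol v2 aims to copy ωB97M-V/def2-TZVPD; a small network trained at this level on similar steps corrected the electronic energies. What does the step cost? The measure is gas-phase electronic energy, from the starting form. The complex needs a climb of 24.3 kcal/mol to the saddle point. One conformer and arrangement of the partners was followed, and a lower one is not ruled out. The guess of 11.0 kcal/mol for the barrier came out 13.3 kcal/mol too low. You also read a return barrier of 22.3 kcal/mol. And where does the step end? The second minimum sits 2.0 kcal/mol above the first. The guess for the end minus the start, 5.0 kcal/mol, proved 3.0 kcal/mol too high. Zero-point energy is left out of the electronic energies.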